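The bonds to be made in `O=[C:6]=[CH2:5].CC(C)[C:1](C)=[C:3]=O>>CC(C)[C@:1]1(C)[C:6](=O)[CH2:5][C:3]1=O` are C5-C3 and C6-C1. As drawn, from left to right, this step is a [2+2] cycloaddition of two ketenes to a cyclobutane-1,3-dione.

Is any bond broken outright? As drawn, none is. C5-C6 drops to a single bond, and C1-C3 drops to a single bond. Each of the two molecules keeps its carbon skeleton and gives up one carbon-carbon double bond.

What are the two molecules? One is `[CH2:5]=[C:6]=O`, the unsubstituted ketene: C5 is a methylene end with two hydrogens, double-bonded to C6, and C6 has a double bond to oxygen. The other is `C[C:1](=[C:3]=O)C(C)C`, a ketene with the same chain of atoms, C1 double-bonded to C3 and C3 double-bonded to oxygen.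

What sits at the reacting atoms? C1 carries a methyl group and an isopropyl group in place of the two hydrogens on C5. C3 and C6 carry nothing beyond their oxygen atoms.

Which atom meets which? C5, the methylene end, bonds to C3, the oxygen-bearing carbon of the substituted ketene. C6, the oxygen-bearing carbon of the unsubstituted ketene, bonds to C1, the carbon with the two alkyl groups. Each new bond joins a carbon that bears oxygen to a carbon that bears none.

What is new in the product? `CC(C)[C:1]1(C)[C:6](=O)[CH2:5][C:3]1=O` holds a four-membered ring of carbon atoms, closed by the two new bonds. C1 is now a quaternary carbon, C5 a ring methylene, and C3 and C6 are ring carbonyl carbons, each bonded to both C1 and C5.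

Both barriers are electronic energies in the gas phase, counted from the separated molecules, on geometries from B3LYP-D3(BJ)/def2-SVP. The barrier of this step: 23.7 kcal/mol at M06-2X/def2-TZVP; 23.3 kcal/mol at ωB97M-V/def2-TZVP; the move, -0.4 kcal/mol. In its class, 99 steps computed alike, the same change comes to -0.4 kcal/mol in the median and to between -1.3 kcal/mol and +0.2 kcal/mol in eight of ten: this step lies inside that span. A small median move, -0.4 kcal/mol: what counts on a next step of this class computed alike is the allowance, 0.9 kcal/mol around the barrier at M06-2X/def2-TZVP with the median added: it held in eight of ten or more of these steps. On this step itself 23.7 kcal/mol with the median added gives 23.3 kcal/mol, 0.0 kcal/mol from the 23.3 kcal/mol at ωB97M-V/def2-TZVP: within that allowance; without the median added the miss is 0.4 kcal/mol; this step is itself among the 99 steps counted.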